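`CC(=O)[CH:1]=[N+:9]=[N-:5].FC(F)[C:3]#[CH:6]>>CC(=O)[C@H:1]1[N:9]=[N:5][C:3](C(F)F)=[CH:6]1`

`Clc1ccc([CH:1]=[N+:9]=[N-:5])cc1.FC(F)[C:3]#[CH:6]>>FC(F)[C:3]1=[CH:6][C@@H:1](c2ccc(Cl)cc2)[N:9]=[N:5]1`

As drawn, from left to right, either reaction is a 1,3-dipolar cycloaddition of a diazo compound to an alkyne.

Both reactions share one partner and one reacting unit. The partner is a terminal alkyne: C6 carries a hydrogen, C3 carries a difluoromethyl group, and a triple bond joins the two carbons. The reacting unit in the acetyl member and in the 4-chlorophenyl member is a diazo group, a chain of three atoms running from C1 through N9 to N5, with a formal positive charge on N9 and a formal negative charge on N5. C1 also bears a hydrogen. In each reaction two new bonds form, C1-C6 and N5-C3, and these close the chain of three atoms and the two alkyne carbons into a ring. C1-N9 drops to a single bond, and C6-C3 changes from a triple to a double bond. The one group that is changed stands on C1, an atom that gains a bond. In the acetyl member it is an acetyl group, attached through its carbonyl carbon. In the 4-chlorophenyl member it is a benzene ring, attached through one ring carbon, with chlorine on the ring carbon opposite. Each product is a neutral five-membered ring of three carbons and two nitrogens, with a double bond between N9 and N5 and another between C3 and C6. In it, C1 is a stereocentre bearing the changed group, and C3 keeps the difluoromethyl group.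

The geometries come from the gas phase for both media; a gap is called only where it is larger than 1.0 kcal/mol; both members' barriers are counted from the separated molecules; electronic energy and the level B3LYP-D3(BJ)/def2-SVP hold for every barrier here.

In the gas phase the barrier is 11.8 kcal/mol for the acetyl member and 9.7 kcal/mol for the 4-chlorophenyl member, a gap of 2.1 kcal/mol with the 4-chlorophenyl member as the lower.

In a conductor-like polarizable continuum model of acetonitrile, the acetyl member has a barrier of 14.0 kcal/mol and the 4-chlorophenyl member one of 10.5 kcal/mol: the 4-chlorophenyl member has the lower one, by 3.5 kcal/mol.

Going from the gas phase to the conductor-like model of acetonitrile, the barrier of the acetyl member moves by +2.2 kcal/mol, that of the 4-chlorophenyl member by +0.8 kcal/mol; the gap between the two, counted as the 4-chlorophenyl member's barrier less the acetyl member's, changes from -2.1 kcal/mol to -3.5 kcal/mol, by 1.4 kcal/mol.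

With 326 pairs of 312 reactions of this class counted, the sizes of the moves have these medians: 1.5 kcal/mol for a barrier, 0.6 kcal/mol for a gap; for eight of ten gaps the move is 1.4 kcal/mol or less; where the gap is called in the gas phase, in 225 pairs, the order holds in the conductor-like model of acetonitrile in 203, turns in 1 and is too close to call in 21; this pair is among those counted.

As for a further pair of this class, what the gap is in the gas phase serves as the estimate in the conductor-like model of acetonitrile, and 1.4 kcal/mol is what eight of ten keep within; the barriers themselves move at least twice as far: 1.5 kcal/mol in the median against 0.6 kcal/mol; how true the continuum model is lies outside these numbers.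

With 1.4 kcal/mol, the move of this pair's gap lies within the 1.4 kcal/mol that eight of ten keep; and the order stands: the lower barrier is the 4-chlorophenyl member's in the gas phase and in the conductor-like model of acetonitrile.

How often such an estimate holds was counted on some computed cases of the class; for further cases it may hold less often.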